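`Fc1c(F)c(F)c(-c2cnc[c:9]([N:5]=[N+:2]=[N-:8])[n:3]2)c(F)c1F`

Azide group on C9, ring nitrogen N3 right beside it, pentafluorophenyl group on the carbon at the other side of N3: `Fc1c(F)c(F)c(-c2cnc[c:9]([N:5]=[N+:2]=[N-:8])[n:3]2)c(F)c1F>>Fc1c(F)c(F)c(-c2cnc[c:9]3[n:5][n:2][n:8][n:3]23)c(F)c1F`.

The step drawn here, read from left to right, is an azide-tetrazole ring closure.

N3-N8 is the bond that forms, joining N3 to the far end of the azide. The product carries a five-membered ring of four nitrogens and one carbon, fused to the six-membered ring.

The forecaster pictured the lone pair on N3 attacking N8 while the azide bends strongly. The forecaster reasoned that the pentafluorophenyl group next to N3 would make N3 a poorer nucleophile. That should raise the barrier and reduce the pull toward the closed form. The two ring nitrogens were expected to push the same way. Turning the azide into a tetrazole ring should still be favourable in itself. The forecaster concluded that these pulls would offset each other in both the barrier and the reaction energy.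

Now the energies. Here the level is ωB97M-V/def2-TZVP//B3LYP-D3(BJ)/def2-SVP in the gas phase, energies are told in electronic energy and a barrier is measured from the reactant at its lowest located minimum, save where something else is named.

Bare electronic energy comes first, and the calculation gives a barrier of 21.4 kcal/mol at ωB97M-V/def2-TZVP//B3LYP-D3(BJ)/def2-SVP in the gas phase, in electronic energy, above the reactant at its lowest located minimum. The blind forecast of 23.0 kcal/mol for the barrier in electronic energy above the reactant at its lowest located minimum at ωB97M-V/def2-TZVP//B3LYP-D3(BJ)/def2-SVP in the gas phase lies 1.6 kcal/mol over the calculated value and counts as a hit.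

Next in line is zero-point energy, with a barrier of 20.9 kcal/mol at ωB97M-V/def2-TZVP//B3LYP-D3(BJ)/def2-SVP in the gas phase, in electronic energy with zero-point energy, above the reactant at its lowest located minimum. Enthalpy comes to a barrier of 20.3 kcal/mol at ωB97M-V/def2-TZVP//B3LYP-D3(BJ)/def2-SVP in the gas phase, in enthalpy, above the reactant at its lowest located minimum. The harmonic free energy stands at a barrier of 22.0 kcal/mol at ωB97M-V/def2-TZVP//B3LYP-D3(BJ)/def2-SVP in the gas phase, in free energy (harmonic, 1 atm), above the reactant at its lowest located minimum.

Note for later: in the treatment of low modes after Grimme, each vibration's entropy lies between that of a harmonic oscillator and that of a free rotor, the softer the vibration the closer to the rotor, while zero-point energy and enthalpy stay harmonic. Applied to this saddle point, that treatment gives a barrier of 21.7 kcal/mol at ωB97M-V/def2-TZVP//B3LYP-D3(BJ)/def2-SVP in the gas phase, in free energy (low modes after Grimme, 1 atm), above the reactant at its lowest located minimum.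

Then the standard state. The harmonic route now reads as a barrier of 22.0 kcal/mol at ωB97M-V/def2-TZVP//B3LYP-D3(BJ)/def2-SVP in the gas phase, in free energy (harmonic, 1 M), above the reactant at its lowest located minimum. The Grimme route comes to a barrier of 21.7 kcal/mol at ωB97M-V/def2-TZVP//B3LYP-D3(BJ)/def2-SVP in the gas phase, in free energy (low modes after Grimme, 1 M), above the reactant at its lowest located minimum.

Where does the count start? Starting it at the reactant end of the path gives a barrier of 21.4 kcal/mol at ωB97M-V/def2-TZVP//B3LYP-D3(BJ)/def2-SVP in the gas phase, in electronic energy, above the minimum at the reactant end of the path.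

Last, where the step leads. The closure has a reaction energy of -1.5 kcal/mol at ωB97M-V/def2-TZVP//B3LYP-D3(BJ)/def2-SVP in the gas phase, in electronic energy, between the minima at the two ends of the path. Its lowest minima give a reaction energy of -1.5 kcal/mol at ωB97M-V/def2-TZVP//B3LYP-D3(BJ)/def2-SVP in the gas phase, in electronic energy, between the reactant and the product, each at its lowest located minimum. The geometry level has a reaction energy of 3.9 kcal/mol at B3LYP-D3(BJ)/def2-SVP in the gas phase, in electronic energy, between the minima at the two ends of the path. The blind forecast of -1.0 kcal/mol for the reaction energy in electronic energy between the reactant and the product, each at its lowest located minimum at ωB97M-V/def2-TZVP//B3LYP-D3(BJ)/def2-SVP in the gas phase lies 0.5 kcal/mol over the calculated value and counts as a hit.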